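Question: for the cycloaddition `CC(=O)[N-:8][N+:1](C)=[CH2:5].CN(C)[CH:2]=[CH2:3]>>CC(=O)[N:8]1[N:1](C)[CH2:5][CH2:3][C@@H:2]1N(C)C`, how high is the barrier at each of three levels of theory, all evaluated on one set of optimised structures?

Answer. Two bonds have to be made. C5-C3 forms between the methylene carbon of `[CH2:5]=[N+:1](C)[N-:8]C(C)=O` and the terminal methylene carbon of `[CH2:3]=[CH:2]N(C)C`. N8-C2 forms between the nitrogen that carries the acetyl group and the alkene carbon that carries the dimethylamino group. No bond is broken outright. C5-N1 drops to a single bond, and C3-C2 drops to a single bond as well. The formal charges drawn on N1 and N8 in the first reactant are gone in the product `CC(=O)[N:8]1[C@@H:2](N(C)C)[CH2:3][CH2:5][N:1]1C`, which holds a five-membered ring made of N8, N1, C5, C3 and C2. The new stereocentre is C2. The saddle point located for this step has the exo shape.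

Before any energy is quoted, the convention must be fixed: the level is B3LYP-D3(BJ)/def2-SVP in the gas phase and the energies are given in electronic energy, unless something else is named; a barrier is counted from the separated molecules. The saddle point and the minima on both sides were optimised at that level, and every other level enters as a single point on those same structures.

Three things are open. How high is the barrier at the geometry's own level? What do the other two levels give for it? By how much does each of them differ from the geometry's own level?

For the barriers, on the geometries optimised at B3LYP-D3(BJ)/def2-SVP, the saddle point's and those of the minima on both sides, the barrier in electronic energy above the separated molecules in the gas phase comes to 4.8 kcal/mol at B3LYP-D3(BJ)/def2-SVP, 7.6 kcal/mol at B3LYP-D3(BJ)/def2-TZVP and 10.0 kcal/mol at ωB97M-V/def2-TZVP.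

The reaction energies are taken in the same order of levels. The geometry's own level yields a -43.8 kcal/mol reaction energy in electronic energy between the separate, relaxed molecules of the two sides at B3LYP-D3(BJ)/def2-SVP in the gas phase. With the second level the result is a -35.7 kcal/mol reaction energy in electronic energy between the separate, relaxed molecules of the two sides at B3LYP-D3(BJ)/def2-TZVP//B3LYP-D3(BJ)/def2-SVP in the gas phase. The third level has a -47.6 kcal/mol reaction energy in electronic energy between the separate, relaxed molecules of the two sides at ωB97M-V/def2-TZVP//B3LYP-D3(BJ)/def2-SVP in the gas phase.

There remain the shifts of the barrier against the geometry's own level, again in that order. For the second level, going from B3LYP-D3(BJ)/def2-SVP to B3LYP-D3(BJ)/def2-TZVP//B3LYP-D3(BJ)/def2-SVP, in electronic energy in the gas phase, raises the barrier, counted from the separated molecules, by 2.8 kcal/mol. For the third level, going from B3LYP-D3(BJ)/def2-SVP to ωB97M-V/def2-TZVP//B3LYP-D3(BJ)/def2-SVP, in electronic energy in the gas phase, raises the barrier, counted from the separated molecules, by 5.2 kcal/mol.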